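How do I read this step from its structures, and where does its barrier stand?

Start with the drawing and look at which groups sit on the reacting atoms: `CC[C:4](=[O:3])/[CH:9]=[C:1](/C)[O:5][C:6](=O)C(F)(F)F>>CC/[C:4]([O:3][C:6](=O)C(F)(F)F)=[CH:9]/[C:1](C)=[O:5]`. As drawn, from left to right, this step is a 1,5-shift of an acyl group between the two oxygens of an enol ester of a 1,3-dicarbonyl compound.

The molecule on the left has a three-carbon chain, C4, C9 and C1, with an oxygen at each end. C4 carries an ethyl group and is a ketone carbon, with O3 doubly bonded to it. C9, the middle carbon, bears one hydrogen. C1 carries a methyl group and O5, and a carbon-carbon double bond joins it to C9. The drawing places C4 and O5 on the same side of that double bond. O5 is the ester oxygen. It holds the acyl carbon C6, which bears its own doubly bonded oxygen and a trifluoromethyl group, so the unit that travels is a trifluoroacetyl group.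

Now the bonds. C6 is the atom that changes partners: O5-C6 breaks and O3-C6 forms. Along the chain the bonds change in turn: O3-C4 drops to a single bond, C4-C9 rises to a double bond, C9-C1 drops to a single bond, and C1-O5 rises to a double bond. The ethyl group, the methyl group, the hydrogen on C9 and the trifluoromethyl group all stay on their carbons. The product is an enol ester once more, with the ester oxygen now at the ethyl end and the ketone at the methyl end. C1 and O3 stand on the same side of its new C4-C9 double bond.

Geometries from B3LYP-D3(BJ)/def2-SVP; on them electronic energies in the gas phase, barriers from the reactant at its lowest located minimum. This step's barrier is 8.7 kcal/mol at B3LYP-D3(BJ)/def2-SVP and 9.1 kcal/mol at ωB97M-V/def2-TZVP: it moves by +0.4 kcal/mol. Among the 160 steps of its class computed alike the median move is +1.8 kcal/mol; between +1.0 kcal/mol and +2.9 kcal/mol lie eight of ten: this step lies under the lower end of that span. What to allow for on a next step of this class computed alike: 1.1 kcal/mol around the barrier at B3LYP-D3(BJ)/def2-SVP with the class's median added, as in eight of ten or more of these steps. For this step the sum is 10.5 kcal/mol and the barrier at ωB97M-V/def2-TZVP 9.1 kcal/mol: 1.4 kcal/mol apart, outside the allowance.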